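The forecaster could see the drawn structures and the list of bonds that change, and it could see no number of the calculation. The reaction as drawn is `c1ccc(OC)cc1-c1ccc(NC(=O)c2c(C(=O)O)scc2[C@]([NH2+:5]CCC)(OCC(F)(F)F)[O-:2])c(c1)F.[O:9]=[c:1]1[nH:10]cccc1>>c1(ccc(NC(c2c(csc2C(=O)O)[C@]([OH:2])([NH:5]CCC)OCC(F)(F)F)=O)c(c1)F)-c1cccc(c1)OC.[c:1]1(cccc[n:10]1)[OH:9]`.

The change drawn is a proton relay through 2-pyridone that turns a zwitterionic tetrahedral adduct into the neutral form.

What do the structures themselves show? The substrate carries a positive charge on N5, which holds H5, and a negative charge on O2, and both atoms sit on the same tetrahedral carbon. The pyridone holds H10 on its ring nitrogen N10, and C1 next to it bears O9. Two bonds form, O2-H10 and H5-O9, and two break, N5-H5 and N10-H10. In the products the former H10 sits on O2 and the former H5 sits on O9.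

How high should the barrier be? The forecaster reasoned that the substrate should be very high in energy, because nothing in the gas phase should stabilise its separated charges. It argued that neutralising those charges should release a great deal of energy, even after paying for the change in the pyridone. The forecaster concluded that the transition state should be low. The barrier was expected to be mostly the cost of tightening the ring and moving the protons along contacts present in the reactant.

How should the two protons lie at the transition state? The forecaster reasoned that O2 should be the strongest base present. It expected O2 to pull H10 first, and it expected the fragment left behind to make O9 basic enough to strip H5 from N5. It pictured N10-H10 as clearly stretched at the transition state. It expected H5 to sit mostly on N5, with H5-O9 long.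

Now the energy. Both geometries and energies stem from OrbMol v2, which is a neural network potential. Energies are gas-phase electronic energy, measured from the starting minimum; at the start of the path the molecules form one complex. The step as drawn carries a -2.2 kcal/mol reaction energy, between the minima at either end, the products staying together as one complex. At this level, and between these minima, the step releases less energy than the forecaster expected. For the climb to the saddle point, the calculation finds a barrier of 5.0 kcal/mol. The blind guess of 2.5 kcal/mol for the barrier came out 2.5 kcal/mol too low. The barrier counts from a single conformer and arrangement of the partners, and a lower one may exist.

Where does H10 sit? Next come the bonds to this hydrogen. Wiberg bond orders are those of GFN2-xTB. The reactant has N10-H10 at 1.05 Å at the path's reactant end, and the saddle point has an N10-H10 length of 1.36 Å at the transition state. The forecast of 1.20 Å for N10-H10 ended up 0.16 Å too short. On the receiving side, the computed saddle point has O2-H10 of length 1.14 Å in the transition structure, and the product has O2-H10 of length 0.99 Å at the path's end. For this proton the transition state shows N10-H10 with a bond order of 0.35 at the saddle point and O2-H10 with a bond order of 0.51.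

And where does H5 sit? The reactant has N5-H5 at 1.05 Å at the reactant end, and the saddle point has N5-H5 at 1.13 Å at the saddle point. Its bond orders at that point are N5-H5 with a bond order of 0.65 and H5-O9 with a bond order of 0.24. In the pyridone ring the same structure has O9-C1 with a bond order of 1.37. The product has H5-O9 at 1.00 Å at the path's end. The computed saddle point has H5-O9 at 1.42 Å at the saddle. The forecast of 1.45 Å for H5-O9 ended up 0.03 Å too long. The potential was trained to match ωB97M-V in def2-TZVPD. A fit to DFT on like steps lowered the energy of the saddle point by three tenths of a kcal/mol. Zero-point energy is not part of the electronic energies, while a hydrogen moves in this step.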